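One bond has to be made and one broken in `Cc1ccc(C[S:7]C)cc1.N#C[CH2:6][Br:9]>>Cc1ccc(C[S@@+:7](C)[CH2:6]C#N)cc1.[Br-:9]`: S7-C6 forms and C6-Br9 breaks. As drawn, from left to right, this step is a bimolecular alkylation of a sulfide by an alkyl halide to a sulfonium salt. Read off the drawing, S7 starts neutral with two carbon neighbours, a methyl group and a methylene group leading to the ring, and ends with three carbon neighbours and a formal positive charge. C6 starts out bonded to the cyano group and Br9, and ends up bonded to the cyano group and S7. Br9 comes away as bromide and carries the negative charge. Two neutral molecules go in, and two charged species come out.

Anyone planning this step wants a single figure for it, and getting one takes some questions. How high is the saddle point between these two sides? Which kind of energy is being quoted when somebody names that height? How far does the figure move with the method or the medium?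

Start with the plain reference. Barriers are counted from the separated molecules; unless something else is named they are given in electronic energy, in a conductor-like polarizable continuum model of acetonitrile, at ωB97M-V/def2-TZVP//B3LYP-D3(BJ)/ma-def2-SVP (with p functions on hydrogen); the geometries were optimised in that medium too. On that convention the calculation gives a barrier of 18.5 kcal/mol in electronic energy above the separated molecules at ωB97M-V/def2-TZVP//B3LYP-D3(BJ)/ma-def2-SVP (with p functions on hydrogen) in a conductor-like polarizable continuum model of acetonitrile.

Zero-point energy is the vibrational energy that a molecule keeps even at absolute zero. Counting it in, the saddle point stands at a barrier of 18.6 kcal/mol in electronic energy with zero-point energy above the separated molecules at ωB97M-V/def2-TZVP//B3LYP-D3(BJ)/ma-def2-SVP (with p functions on hydrogen) in a conductor-like polarizable continuum model of acetonitrile. Enthalpy is the next stop, with a barrier of 19.0 kcal/mol in enthalpy above the separated molecules at ωB97M-V/def2-TZVP//B3LYP-D3(BJ)/ma-def2-SVP (with p functions on hydrogen) in a conductor-like polarizable continuum model of acetonitrile. Free energy comes next, and here the step shows a barrier of 29.2 kcal/mol in free energy (harmonic, 1 atm) above the separated molecules at ωB97M-V/def2-TZVP//B3LYP-D3(BJ)/ma-def2-SVP (with p functions on hydrogen) in a conductor-like polarizable continuum model of acetonitrile. A separate treatment of the low modes brings a barrier of 31.1 kcal/mol in free energy (low modes after Grimme, 1 atm) above the separated molecules at ωB97M-V/def2-TZVP//B3LYP-D3(BJ)/ma-def2-SVP (with p functions on hydrogen) in a conductor-like polarizable continuum model of acetonitrile. Changing the standard state on that treatment leaves us with a barrier of 29.2 kcal/mol in free energy (low modes after Grimme, 1 M) above the separated molecules at ωB97M-V/def2-TZVP//B3LYP-D3(BJ)/ma-def2-SVP (with p functions on hydrogen) in a conductor-like polarizable continuum model of acetonitrile. The harmonic counterpart is a barrier of 27.3 kcal/mol in free energy (harmonic, 1 M) above the separated molecules at ωB97M-V/def2-TZVP//B3LYP-D3(BJ)/ma-def2-SVP (with p functions on hydrogen) in a conductor-like polarizable continuum model of acetonitrile.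

Up to here the method has stayed put. Now keep the same structures and swap the method used for the energy. The barrier in electronic energy above the separated molecules in a conductor-like polarizable continuum model of acetonitrile, always with the saddle point and the minima on both sides as optimised at B3LYP-D3(BJ)/ma-def2-SVP (with p functions on hydrogen), comes to 9.1 kcal/mol at B3LYP-D3(BJ)/ma-def2-SVP (with p functions on hydrogen), 12.3 kcal/mol at PBE0-D3(BJ)/def2-TZVP, 18.8 kcal/mol at ωB97X-D/def2-TZVP and 18.5 kcal/mol at ωB97M-V/def2-TZVP.

How much of the barrier hangs on the continuum around the molecules? Going from the gas phase to a conductor-like polarizable continuum model of acetonitrile at B3LYP-D3(BJ)/ma-def2-SVP (with p functions on hydrogen), both on the geometries optimised in a conductor-like polarizable continuum model of acetonitrile, in electronic energy, lowers the barrier, counted from the separated molecules, by 6.2 kcal/mol. Swap the medium in that comparison and going from the gas phase to a conductor-like polarizable continuum model of dichloromethane at B3LYP-D3(BJ)/ma-def2-SVP (with p functions on hydrogen), both on the geometries optimised in a conductor-like polarizable continuum model of acetonitrile, in electronic energy, lowers the barrier, counted from the separated molecules, by 5.4 kcal/mol, while going from the gas phase to a conductor-like polarizable continuum model of water at B3LYP-D3(BJ)/ma-def2-SVP (with p functions on hydrogen), both on the geometries optimised in a conductor-like polarizable continuum model of acetonitrile, in electronic energy, lowers the barrier, counted from the separated molecules, by 6.4 kcal/mol.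

Where does the step lead? The far end of the path holds the cation `Cc1ccc(C[S@@+](C)CC#N)cc1` and `[Br-]`. The step closes with a reaction energy of -7.5 kcal/mol in electronic energy between the minima at the two ends of the path at ωB97M-V/def2-TZVP//B3LYP-D3(BJ)/ma-def2-SVP (with p functions on hydrogen) in a conductor-like polarizable continuum model of acetonitrile. The path also shows a reaction energy of -8.4 kcal/mol in electronic energy between the minima at the two ends of the path at B3LYP-D3(BJ)/ma-def2-SVP (with p functions on hydrogen) in a conductor-like polarizable continuum model of acetonitrile.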